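The bonds to be broken and made are those of `Clc1ccc([C:6]2=[CH:5][C@H:9]3O[C@@H:1]2[CH:7]=[CH:8]3)cc1>>Clc1ccc([C:6]#[CH:5])cc1.o1[cH:9][cH:8][cH:7][cH:1]1`: C9-C5 and C1-C6 break, and everything else that changes is the order of a bond already present. As drawn, from left to right, this step is a retro-Diels-Alder loss of an alkyne from a 7-oxanorbornadiene to a furan.

The reactant is bicyclic: a single oxygen atom bridges a six-membered carbon ring across two opposite ring positions, and that ring holds two separate carbon-carbon double bonds. The labels make this concrete. C1 and C9 are the bridgeheads; each carries one hydrogen and is bonded to the bridging oxygen. From C1, one two-carbon bridge runs through C6 and C5 to C9, and the other runs through C7 and C8 to C9. C6 and C5 are joined by a double bond, and so are C7 and C8.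

The groups on these atoms are few. C6 carries a para-chlorophenyl group, attached directly to the alkene carbon, and C5 carries one hydrogen. C7 and C8 each carry one hydrogen, so the part of the molecule that becomes the furan bears no substituent.

Each breaking bond joins a bridgehead to one carbon of the departing pair: C9 to C5, the carbon with the hydrogen, and C1 to C6, the carbon with the aryl group. At the bridgehead end the two bonds are alike, each starting from a carbon that holds one hydrogen and the oxygen.

The step leaves two molecules. C6 and C5 depart as the terminal alkyne `[CH:5]#[C:6]c1ccc(Cl)cc1`, and C6-C5 rises to a triple bond. The oxygen, C1, C7, C8 and C9 stay bonded in a ring and become the furan `[cH:7]1[cH:8][cH:9]o[cH:1]1`, with the oxygen still bonded to both C1 and C9. Written with alternating bonds, this furan has its double bonds at C9-C8 and C7-C1 and a single bond at C8-C7. So C9-C8 and C7-C1 each rise to a double bond, and C8-C7 drops to a single bond.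

How far have C9-C5 and C1-C6 come at the saddle point, and where does that place this step among its class?

A bond's progress is the share made of its change in Wiberg bond order from end to end of the path; the energies, electronic, in the gas phase, at B3LYP-D3(BJ)/def2-SVP, count from the minimum at the reactant end of the path. 35.3 kcal/mol is the barrier, +6.0 kcal/mol the reaction energy. At the saddle point C9-C5 measures 1.94 Å (bond order 0.52) and C1-C6 measures 2.38 Å (bond order 0.28). At the saddle point the two breaking bonds have come 59% of their way on the mean; its class, 90 steps computed alike, has a median of 60%, with eight of ten from 59% to 62%: this step lies at the lower edge of that span, within a point of its end. These steps split at their median reaction energy, +11.2 kcal/mol: the less uphill half has its saddle points at a median of 60%, the other half at 61%: within a point of each other: in this class the two halves do not part; this step is of the less uphill half. Three classes, computed alike and ordered by their median reaction energies, each with that median and, behind it, the median of how far the bonds have come at its saddle points: 1,461 steps of the kind a 1,3-dipolar cycloaddition of a nitrile oxide to an alkene: -34.6 kcal/mol, 26%; 251 steps of the kind a [2+2] cycloaddition of two ketenes to a 4-alkylidene beta-lactone (the diketene type): -30.8 kcal/mol, 33%; this step's own class, 90 steps: +11.2 kcal/mol, 60%. Eight of ten or more of the steps of this step's class keep within 2 points of its median; allow for as much on a next step of the class. At the more reliable ωB97M-V/def2-TZVP the median reaction energy for the 1,3-dipolar cycloaddition of a nitrile oxide to an alkene would be about -45 kcal/mol in place of -34.6 kcal/mol.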